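Sketch the two reactions side by side and the difference comes down to one group. Ethylene, `C=[CH2:4]`, meets a carbonyl partner: `C[C:6](N)=[O:7]` in the methyl member and `N[C:6](=[O:7])O` in the hydroxy member. Both partners carry an amino group on the carbonyl carbon C6, and the third group on C6 is the change, methyl in one and hydroxy in the other. That group sits directly on an atom that gains a bond. C6-C4 forms, C4-H4 breaks, O7-H4 forms and C6-O7 drops to a single bond: the hydrogen H4 moves from the alkene carbon to the carbonyl oxygen. The reacting atoms C4, C6, O7 and H4 form a ring of four atoms at the transition state in both members.

From these structures the forecaster reasoned that the hydroxy group would join the amino group in feeding lone-pair electrons into the carbonyl. That carbon-oxygen double bond should then be harder to break than in the methyl member, where the amino group would be the one real donor. The forecaster judged that the product with its three heteroatoms would give some of this back, but that the transition state would feel the carbonyl more. It expected the methyl member to have the lower barrier and guessed a size for the gap between the two.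

Unless something else is named, an energy here is an electronic energy at ωB97M-V/def2-TZVP on geometries from B3LYP-D3(BJ)/def2-SVP in the gas phase, and a barrier is counted from the complex of the two partners. Concerning the order of the two members, the blind forecast that the methyl member would have the lower barrier holds: the barrier in electronic energy above the complex of the two partners at ωB97M-V/def2-TZVP//B3LYP-D3(BJ)/def2-SVP in the gas phase for the methyl member, 76.4 kcal/mol, is lower than that for the hydroxy member, 82.5 kcal/mol. In the calculation, the barrier in electronic energy above the complex of the two partners at ωB97M-V/def2-TZVP//B3LYP-D3(BJ)/def2-SVP in the gas phase of the hydroxy member lies 6.1 kcal/mol above that of the methyl member. The blind forecast of 3.0 kcal/mol for the gap by which the methyl member would lie below the other, both barriers taken in electronic energy above the complex of the two partners at ωB97M-V/def2-TZVP//B3LYP-D3(BJ)/def2-SVP in the gas phase, came out 3.1 kcal/mol too small.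

The transition states come next. By bond order is meant the Wiberg bond order in the IAO basis, by charge the IAO charge, at B3LYP-D3(BJ)/def2-SVP. The bond to ask about now is C6-C4, the new bond at the carbon that carries the changed group. Set against the two bonds of the moving hydrogen, O7-H4 is further along than C6-C4 at the transition state of the methyl member, and C4-H4 is further along than C6-C4 at the transition state of the methyl member. Turning to the other partner, O7-H4 is further along than C6-C4 at the transition state of the hydroxy member, and at the transition state of the hydroxy member, C6-C4 is less advanced than C4-H4. Bond by bond, the two members are about the same in the share of its change in bond order that C6-C4 has made, the share of its change in bond order that O7-H4 has made, the share of its change in bond order that C4-H4 has made, the charge on C4, the charge on H4 and the charge on O7, all at the transition state. On the carbon that carries the changed group, the charge on C6 at the transition state of the methyl member, 0.48 e, is more negative than that at the transition state of the hydroxy member, 0.63 e. Along the path, the transition state is central in both members.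

Where the step ends, the reaction energy in electronic energy between the minima at the two ends of the path at ωB97M-V/def2-TZVP//B3LYP-D3(BJ)/def2-SVP in the gas phase for the methyl member, 8.1 kcal/mol, is lower than that for the hydroxy member, 22.0 kcal/mol. A second pair of barriers remains to be read. One is a barrier for the methyl member of 74.9 kcal/mol in electronic energy above the complex of the two partners at B3LYP-D3(BJ)/def2-SVP in the gas phase. Beside it stands a barrier for the hydroxy member of 80.5 kcal/mol in electronic energy above the complex of the two partners at B3LYP-D3(BJ)/def2-SVP in the gas phase.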